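The forecaster saw the structures, the bonds that change, the level, the medium and the question, and it saw no number of the calculation. What do the structures offer a reader in that position? The reactant is `CC(C)C[C@@H]1C[C@@H:8]2[N:1]=[CH:3][C@H:2]1[N:5]=[N:4]2`. C2 and C8 are its bridgeheads, and three bridges of two atoms each join them: N5 and N4, doubly bonded to each other; C3 and N1, likewise doubly bonded; and a saturated pair of carbons, the one next to C2 bearing the isobutyl group.

What has to happen can be read off the drawings. C2-N5 and N4-C8 break, and the two nitrogens leave as dinitrogen, `N#N`. C2-C3 rises to a double bond, C8-N1 rises to a double bond, and N1-C3 drops to a single bond. What remains is the six-membered ring of `CC(C)C[C@H]1C=CN=CC1`, with its nitrogen and the isobutyl group still in place.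

Where on the path should the transition state lie? The forecaster reasoned that the new nitrogen-nitrogen triple bond would be very strong. It concluded that the step should be strongly exothermic and that the transition state should therefore come early. The forecaster expected both breaking bonds to have stretched only somewhat from their normal lengths at that point.

How long should each breaking bond be there? The forecaster reasoned, mistakenly, that N1 could donate its lone pair into the vacancy developing at C8; that lone pair lies in the plane of the imine and is poorly aligned to do so. It thought that C2 would have only allylic overlap with C3 to call on. The forecaster expected N4-C8 to be the longer of the two and C2-N5 to be the shorter.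

How high should the barrier be? The forecaster reasoned that the imine bridge would let the forming double bonds conjugate as the nitrogen departs. It expected a barrier below that of a saturated bicyclic azo compound.

Now to the computed structures. What do the two breaking bonds measure? The optimised reactant has a C2-N5 distance of 1.51 Å at the reactant end of the path, and then comes a C2-N5 distance of 1.86 Å at the transition state. The forecast of 2.00 Å for C2-N5 is 0.14 Å longer than the calculated value and counts as a hit. The second bond starts from an N4-C8 distance of 1.51 Å at the reactant end of the path, and then comes an N4-C8 distance of 1.80 Å at the transition state. The forecast of 2.20 Å for N4-C8 is 0.40 Å longer than the calculated value. N4-C8 at the transition state, 1.80 Å, is shorter than C2-N5, 1.86 Å. The forecast that N4-C8 would be the longer of the two does not hold.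

What motion carries the molecule across the saddle point? The calculation finds a single imaginary frequency of 507i cm-1. C2-N5 makes up 52% of the stretching of the two breaking bonds in the imaginary mode, and N4-C8 makes up 48% of the stretching of the two breaking bonds in the imaginary mode.

How far have the bonds come at that point? By bond order is meant the Wiberg bond order in the IAO basis, by charge the IAO charge, at B3LYP-D3(BJ)/def2-SVP. The saddle point has a bond order of 0.56 for C2-N5 at the transition state and a bond order of 0.58 for N4-C8. Around them stand a bond order of 1.26 for C2-C3, a bond order of 2.34 for N5-N4 and a bond order of 1.28 for C8-N1. Beside these stands a bond order of 1.57 for N1-C3. C2-N5 stands at 41% of its change in bond order, and N4-C8 stands at 37% of its change in bond order. On average the two breaking bonds stand at 39% of their change in bond order. The blind forecast that the transition state would be early holds: the saddle point is early. At the transition state, C2-N5 and N4-C8 are about equally far along, and along the path the bonds change in one stage.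

How much energy is at stake, and how high is the climb? The level is ωB97M-V/def2-TZVP//B3LYP-D3(BJ)/def2-SVP in the gas phase and the energies are given in electronic energy, unless something else is named; a barrier is counted from the reactant at its lowest located minimum. Between the two sides stands a reaction energy in electronic energy between the separate, relaxed molecules of the two sides at ωB97M-V/def2-TZVP//B3LYP-D3(BJ)/def2-SVP in the gas phase that comes to -33.0 kcal/mol. A first figure for the climb is a barrier in electronic energy above the reactant at its lowest located minimum at B3LYP-D3(BJ)/def2-SVP in the gas phase that comes to 7.9 kcal/mol. Two continuum media come in at this point. Going from the gas phase to the SMD (solvation model based on density) continuum model of toluene at B3LYP-D3(BJ)/def2-SVP, in electronic energy, raises the barrier, counted from the reactant at its lowest located minimum, by 1.2 kcal/mol. Going from the gas phase to the SMD (solvation model based on density) continuum model of acetonitrile at B3LYP-D3(BJ)/def2-SVP, in electronic energy, raises the barrier, counted from the reactant at its lowest located minimum, by 2.4 kcal/mol. Next comes a barrier in electronic energy above the reactant at its lowest located minimum at ωB97X-D/def2-TZVP//B3LYP-D3(BJ)/def2-SVP in the gas phase that comes to 11.7 kcal/mol. The last figure is a barrier in electronic energy above the reactant at its lowest located minimum at ωB97M-V/def2-TZVP//B3LYP-D3(BJ)/def2-SVP in the gas phase that comes to 11.5 kcal/mol. The blind forecast of 25.0 kcal/mol for the barrier in electronic energy above the reactant at its lowest located minimum at ωB97M-V/def2-TZVP//B3LYP-D3(BJ)/def2-SVP in the gas phase lies 13.5 kcal/mol over the calculated value.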